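The forecaster had only the drawn structures, the list of bonds that change, and the level and medium of the calculation to go on. It saw no energy, no distance and no bond order. What the drawings show is this. The reactant `C[N:2]1C=[N:5][C:1]1(N)[C-:3]=[NH2+:4]` holds a four-membered ring in which C1 is bonded to both ring nitrogens, N2 and N5. C1 also carries an amino group and, outside the ring, the carbon C3, which is drawn with a negative charge and a double bond to the positively charged N4. The product `C[n:2]1c[n:5][c:3]([NH2:4])[c:1]1N` is a five-membered ring with two amino groups on neighbouring carbons. To get from one drawing to the other, C1-N5 breaks and C3-N5 forms, so N5 moves from one carbon to its neighbour and C3 is taken into the ring.

The forecaster reasoned that C3 would behave as a carbene carbon with an amino group on it. It pictured N5 sliding across from C1 to C3 through a bridged arrangement of the three atoms. Such a shift onto a carbene carbon should be easy, the forecaster argued, because the bridged arrangement would be well stabilised. It thought that the nitrogen groups on C1 and C3 would help the changing bonds along as well. A small barrier was therefore expected. The forecaster also judged that the step should release a great deal of energy, since a small ring would open, the carbene centre would disappear and a stable five-membered ring would result. From this it concluded that the transition state would be early. The old bond to N5 should then be only a little stretched, and the new one should still be long.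

Now to the computed geometry of the saddle point, taking the new bond to begin with. The optimised structure has C3-N5 at 2.36 Å at the transition state, set against C3-N5 at 1.38 Å at the product end of the path. The blind forecast of 2.00 Å for C3-N5 at the transition state is 0.36 Å shorter than the calculated value. The bond that has to go starts with C1-N5 at 1.52 Å at the reactant end of the path, and at the top of the path the calculation finds C1-N5 at 2.29 Å at the transition state. For this distance, the forecast of 1.68 Å for C1-N5 is 0.61 Å shorter than the calculated value.

How far has each bond come at that point? A word on terms is needed here: by bond order is meant the Wiberg bond order in the IAO basis, by charge the IAO charge, at B3LYP-D3(BJ)/def2-SVP. The saddle point shows a C3-N5 bond order of 0.23 at the transition state and a C1-N5 bond order of 0.24. Counted as progress, C3-N5 stands at 17% of its change in bond order, while C1-N5 stands at 77% of its change in bond order. Averaged over both, the two forming and breaking bonds have made 47% of their change in bond order on average. Regarding the position of the saddle point on the path: the blind forecast that the transition state would be early does not hold: the saddle point is central.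

That leaves the energies, and with them a convention: energies are given in electronic energy at ωB97M-V/def2-TZVP//B3LYP-D3(BJ)/def2-SVP in the gas phase, unless something else is named, and a barrier is counted from the minimum at the reactant end of the path. For the whole step the calculation gives a reaction energy in electronic energy between the minima at the two ends of the path at ωB97M-V/def2-TZVP//B3LYP-D3(BJ)/def2-SVP in the gas phase that comes to -73.2 kcal/mol. The climb comes out as a barrier of 32.0 kcal/mol in electronic energy above the minimum at the reactant end of the path at ωB97M-V/def2-TZVP//B3LYP-D3(BJ)/def2-SVP in the gas phase. On the height of that climb, the blind forecast of 8.0 kcal/mol for the barrier in electronic energy above the minimum at the reactant end of the path at ωB97M-V/def2-TZVP//B3LYP-D3(BJ)/def2-SVP in the gas phase lies 24.0 kcal/mol under the calculated value.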